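What the forecaster had before it was the structures, the bonds that change, the level and the medium; it saw no number of the calculation. Partner A is `C=[C:3]=[CH:5][CH2:7]N`, which bears C3, C5, H7 and C7, and partner B is `[H]/[N:4]=[CH:8]\C`, which bears N4 and C8. In partner A, C3 is the central carbon of the allene, C5 is its neighbour, and C7 carries the amino group and H7. In partner B, N4 is double-bonded to C8, which carries a methyl group. Two bonds form, C8-C3 and N4-H7, and one breaks, C7-H7. C3-C5 drops to a single bond, C5-C7 rises to a double bond, and C8-N4 drops to a single bond.

The forecaster reasoned that this was an intermolecular ene reaction with partner A as the ene component and partner B as the enophile. The amino group on C7 should weaken the C7-H7 bond and should make partner A richer in electrons, which would suit attack on the imine carbon. The forecaster argued that the central allene carbon would be a good terminus because cumulated double bonds would give way to an ordinary conjugated diene. Partner B was thought to be a weaker enophile than a strongly activated carbonyl or alkyne. The forecaster judged that these effects would leave the barrier beneath that of a simple alkene ene reaction. For the geometry, the forecaster assumed that hydrogen transfer would run ahead of carbon-carbon bond formation. It reasoned that C8-C3 would stay long, while N4-H7 would already be short. The forecaster expected the three forming and breaking bonds to stand roughly midway, which would make the transition state central.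

In the calculation, the reacting atoms C3, C5, C7, H7, N4 and C8 form a ring of six atoms at the saddle point, and the path has a single stage. The new carbon-carbon bond comes to a C8-C3 distance of 1.53 Å at the product end of the path, and the saddle point has a C8-C3 distance of 2.36 Å at the transition state. The forecast of 2.15 Å for C8-C3 is 0.21 Å shorter than the calculated value. The new bond to nitrogen reaches an N4-H7 distance of 1.02 Å at the product end of the path, and the optimised structure carries an N4-H7 distance of 1.33 Å at the transition state. The forecast of 1.40 Å for N4-H7 is 0.07 Å longer than the calculated value and counts as a hit. On the breaking side, the hydrogen starts from a C7-H7 distance of 1.11 Å at the reactant end of the path and arrives at a C7-H7 distance of 1.34 Å at the transition state. The three bonds share the motion of a single imaginary frequency of 1395i cm-1. N4-H7 makes up 49% of the stretching of the three forming and breaking bonds in the imaginary mode, C7-H7 makes up 50% of the stretching of the three forming and breaking bonds in the imaginary mode and C8-C3 makes up 1% of the stretching of the three forming and breaking bonds in the imaginary mode.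

For how far each bond has come, the charges are IAO charges and the bond orders are of Wiberg's kind, in the IAO basis, at B3LYP-D3(BJ)/def2-SVP. Around the ring, the other three bonds show a C3-C5 bond order of 1.57 at the transition state, a C5-C7 bond order of 1.24 and a C8-N4 bond order of 1.53. C8-C3 has made 29% of its change in bond order, N4-H7 has made 46% of its change in bond order and C7-H7 has made 50% of its change in bond order. On average the three forming and breaking bonds stand at 42% of their change in bond order. The blind forecast that the transition state would be central holds: this is a central transition state.

For the energies, the level is M06-2X/def2-TZVP//B3LYP-D3(BJ)/def2-SVP in the gas phase and the energies are given in electronic energy, unless something else is named; a barrier is counted from the separated molecules. Bending the two molecules into their saddle-point shapes has a price on each side: the electronic distortion energy of partner A at B3LYP-D3(BJ)/def2-SVP in the gas phase, 33.0 kcal/mol, is larger than that of partner B, 7.3 kcal/mol. Once distorted, the partners meet with an electronic interaction energy of -15.0 kcal/mol between the two distorted partners at the transition state at B3LYP-D3(BJ)/def2-SVP in the gas phase. The barrier in electronic energy above the separated molecules in the gas phase, always with the saddle point and the minima on both sides as optimised at B3LYP-D3(BJ)/def2-SVP, comes to 25.3 kcal/mol at B3LYP-D3(BJ)/def2-SVP, 35.2 kcal/mol at ωB97M-V/def2-TZVP and 33.9 kcal/mol at M06-2X/def2-TZVP. The blind forecast of 27.0 kcal/mol for the barrier in electronic energy above the separated molecules at M06-2X/def2-TZVP//B3LYP-D3(BJ)/def2-SVP in the gas phase lies 6.9 kcal/mol under the calculated value.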